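How do I read two reactions side by side when all I have in front of me is their drawings?

Begin with the two molecules that start them, and take your time over each. The first reaction starts from `C=[C:5]([OH:10])[C:6](O)=[C:8](N)N`, and the second reaction starts from `C[CH:3]1OC(N)(O)[C:9]1(O)[OH:11]`. Look first at the open chain that the first reaction starts from. Four carbons stand in a row: a terminal methylene carbon, then C5, then C6, then C8. A double bond joins the methylene carbon to C5, a single bond joins C5 to C6, and a double bond joins C6 to C8, so this is a diene. C5 carries a hydroxyl group, and its oxygen is O10. C6 carries a hydroxyl group too, with an oxygen that has no label. C8 carries two amino groups. Now count the bonds to hydrogen: two on the methylene carbon, one on each hydroxyl oxygen and two on each amino nitrogen, eight in all.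

The molecule of the second reaction is built differently. It contains a four-membered ring. Going round that ring you meet C3, an oxygen without a label, a carbon without a label and C9, and C9 is bonded back to C3. C3 carries a methyl group and one hydrogen of its own. The unlabelled ring carbon carries an amino group and a hydroxyl group. C9 carries two hydroxyl groups: one is O11 with its hydrogen H11, and the other has no labels. Every bond in this molecule is a single bond. The same count gives three on the methyl carbon, one on C3, two on the amino nitrogen and one on each of the three hydroxyl oxygens, nine in all.

Now the right-hand sides. The first reaction ends at `C=[C:5]=[C:6](O)[C:8](N)(N)[OH:10]`, and the second reaction ends at `C[CH2:3]OC(N)(O)[C:9](O)=[O:11]`. Set each end against its start and look for the atoms that have changed partners.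

In the diene, the oxygen O10 is bonded to C5 at the start and to C8 at the end. C8-O10 forms, and C5-O10 breaks in the same step. O10 brings its hydrogen along, and here no bond to hydrogen forms or breaks. C6-C8 drops to a single bond. C6-C5 rises to a double bond. Now read the result. C5 stands between two double bonds, one to the methylene carbon and one to C6, so the chain now ends in an allene of three carbons. C6 keeps its own hydroxyl group. C8 has four single bonds: to C6, to O10 and to its two amino nitrogens. The count for this reaction is one bond that forms, one that breaks and two that change their order. At the transition state the reacting atoms C5, O10, C8 and C6 form a ring of four atoms.

The second reaction opens its ring. C3-C9 breaks, and the four-membered ring is gone. O11-H11 breaks in the same step, and C3-H11 forms: H11 goes from the oxygen O11 over to C3. C9-O11 rises to a double bond. Read the result again. C9 now carries that double bond, its unlabelled hydroxyl group and the unlabelled carbon, so it is the carbon of a carboxyl group. C3 has two hydrogens and the methyl group, and with the oxygen that once lay in the ring it makes an ethoxy group. The unlabelled carbon keeps its four bonds: to the amino group, to the hydroxyl group, to that oxygen and to C9. The count here is one bond that forms, two that break and one that changes its order. At the transition state the reacting atoms C3, H11, O11 and C9 form a ring of four atoms.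

Lay the two accounts next to each other. In both, something travels between two atoms that share a neighbour. O10 travels from C5 to C8, and C6 is the neighbour of both. H11 travels from O11 to C3, and C9 is the neighbour of both. In both, a double bond stands at the end where the start had a single bond. The contrasts are plain on the page too. The traveller in the diene is a whole hydroxyl group, and in the ring compound it is one hydrogen. The diene has two double bonds at the start and two at the end, and the ring compound has none at the start and one at the end. The diene starts and ends as an open chain, and the ring compound goes from a ring to an open chain. The diene has eight heavy atoms: four carbons, two oxygens and two nitrogens. The ring compound has nine: four carbons, four oxygens and one nitrogen. The drawings show other contrasts beside these.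

Put in terms of the bonds that change, in the second reaction a hydrogen is among the atoms whose bonds form or break, in the first reaction none is; both start from one molecule and end as one; the two are paired because their electronic barriers lie within 5.0 kcal/mol, their heavy atoms within three, they share no molecule and are not of one class.

The level is ωB97M-V/def2-TZVP on geometries from B3LYP-D3(BJ)/def2-SVP in the gas phase throughout; each barrier is counted from the minimum at the reactant end of the path. A frequency calculation at B3LYP-D3(BJ)/def2-SVP gives the zero-point and thermal terms; the temperature is 298.15 K.

The first reaction's barrier in kcal/mol: electronic energy 72.4; with zero-point energy 69.2; enthalpy 69.5; free energy (harmonic, 1 atm) 69.0; free energy (low modes after Grimme, 1 M) 69.0.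

The second reaction's barrier in kcal/mol: electronic energy 73.4; with zero-point energy 68.9; enthalpy 69.1; free energy (harmonic, 1 atm) 68.3; free energy (low modes after Grimme, 1 M) 68.4.

From 1 atm to 1 M neither free-energy barrier moves: in each reaction one species becomes one saddle point. Apart from the standard state, the last step moves the first reaction's barrier by about 0.0 and the second's by about 0.0 kcal/mol: the low modes' treatment after Grimme.

The two barriers lie within 1.0 kcal/mol of each other at both ends of the series, in electronic energy and in free energy (low modes after Grimme, 1 M). Step by step, the first reaction's barrier less the second's changes by +1.3 with zero-point energy, by +0.1 on the way to enthalpy, by +0.3 on the way to free energy and by -0.1 kcal/mol in the last step: together +1.6 kcal/mol, from -1.0 kcal/mol in electronic energy to +0.6 kcal/mol in free energy (low modes after Grimme, 1 M); a plus raises the first reaction's barrier against the second's. No other step moves the gap as far as zero-point energy does; among pairs of this kind (a hydrogen at the changing bonds in one reaction alone; both from one molecule to one) drawn as this one is, computed alike, in which one step leads at all, it is that step in 74 of every 100. With zero-point energy the second reaction's barrier changes by -4.5 and the first reaction's by -3.2 kcal/mol: the lower step, by 1.3 kcal/mol, is the second reaction's.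

In the second reaction as drawn, O11-H11 belongs to one of the two hydroxyl groups on the ring carbon C9.

Above 2,500 cm-1 the first reaction has eight modes in the reactant and eight at the saddle point, the second nine and eight; in both the first count equals the number of bonds to hydrogen atoms; the second reaction has one such mode fewer at its saddle point and one bond to hydrogen that breaks, O11-H11; the first reaction has none fewer and none that breaks.

Split between the bonds to hydrogen in both drawings and everything else, of the two zero-point steps the modes above 2,500 cm-1 give 0.0 in the first reaction and -5.2 kcal/mol in the second, 5.2 kcal/mol apart, the lower in the second reaction; all other modes together give -3.2 in the first and +0.7 kcal/mol in the second.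

For our diene and our four-membered ring, as in 79 of 100 pairs of this kind, the reaction with a hydrogen among the atoms whose bonds form or break has the lower zero-point step; this share is counted over all pairs of the kind, and asks only which zero-point step is the lower.

The modes above 2,500 cm-1 are the stretches of the bonds to hydrogen; in the second reaction the hydrogen whose bond breaks has no such stretch at the saddle point, and that stretch's zero-point energy comes off the barrier; all other modes together take back 3.9 kcal/mol of the 5.2 kcal/mol that the modes above 2,500 cm-1 put between the two zero-point steps.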